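How high is the barrier of this step, and how far does the number differ from one level of theory to another?

Let us begin with the drawing: `C[C:5]#[N+:3][CH-:6]/[CH:2]=[C:1](/Oc1ccccc1)[CH3:9]>>C/[CH:5]=[N:3]/[CH:6]=[CH:2]\[C:1](Oc1ccccc1)=[CH2:9]`. Read the left side atom by atom. C5 is the nitrile carbon; it carries a methyl group and stands in a triple bond to N3, which bears the formal positive charge. N3 is joined to C6, which bears the formal negative charge. C6 is joined to C2, C2 is double-bonded to C1, and C1 carries a phenoxy group and the methyl carbon C9, which holds H9. On the right side the former H9 stands on C5, and C9 is a methylene end. So H9-C9 breaks and H9-C5 forms. C9-C1 rises to a double bond, C1-C2 drops to a single bond, C2-C6 rises to a double bond, and N3-C5 drops from a triple to a double bond.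

The step drawn here, read from left to right, is a [1,6] shift of hydrogen from a methyl group, cis to the dipole on the far carbon of the vinyl group, to the nitrile carbon of a C-vinyl nitrile ylide, giving a 2-azatriene.

Two questions are open. How high is the saddle point between these two ends? And what does each level of theory give for the barrier and the reaction energy?

Let us fix the ground: here the level is B3LYP-D3(BJ)/def2-SVP in the gas phase, energies are told in electronic energy and a barrier is measured from the minimum at the reactant end of the path, save where something else is named. The saddle point and the minima on both sides were optimised at B3LYP-D3(BJ)/def2-SVP, and every other level below is a single point on those structures.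

The calculation finds a 10.4 kcal/mol barrier in electronic energy above the minimum at the reactant end of the path at B3LYP-D3(BJ)/def2-SVP in the gas phase. The step as a whole comes out with a reaction energy of -18.9 kcal/mol in electronic energy between the minima at the two ends of the path at B3LYP-D3(BJ)/def2-SVP in the gas phase.

Now take away the dispersion term. That leaves a 12.4 kcal/mol barrier in electronic energy above the minimum at the reactant end of the path at B3LYP/def2-SVP//B3LYP-D3(BJ)/def2-SVP in the gas phase. For the whole step there is a reaction energy of -17.0 kcal/mol in electronic energy between the minima at the two ends of the path at B3LYP/def2-SVP//B3LYP-D3(BJ)/def2-SVP in the gas phase. At B3LYP-D3(BJ)/def2-SVP, in electronic energy, the D3(BJ) dispersion term lowers the barrier, counted from the minimum at the reactant end of the path, by 2.0 kcal/mol.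

Next, another basis set. This level yields a 12.3 kcal/mol barrier in electronic energy above the minimum at the reactant end of the path at B3LYP/6-31G(d)//B3LYP-D3(BJ)/def2-SVP in the gas phase. The whole step stands at a reaction energy of -18.5 kcal/mol in electronic energy between the minima at the two ends of the path at B3LYP/6-31G(d)//B3LYP-D3(BJ)/def2-SVP in the gas phase. Set against B3LYP-D3(BJ)/def2-SVP, B3LYP/6-31G(d)//B3LYP-D3(BJ)/def2-SVP raises the barrier, counted from the minimum at the reactant end of the path, by 1.9 kcal/mol; both barriers are in electronic energy in the gas phase.

Now a second functional. The saddle point comes out with an 8.9 kcal/mol barrier in electronic energy above the minimum at the reactant end of the path at PBE0-D3(BJ)/def2-SVP//B3LYP-D3(BJ)/def2-SVP in the gas phase. Between the two ends lies a reaction energy of -18.8 kcal/mol in electronic energy between the minima at the two ends of the path at PBE0-D3(BJ)/def2-SVP//B3LYP-D3(BJ)/def2-SVP in the gas phase. Set against B3LYP-D3(BJ)/def2-SVP, PBE0-D3(BJ)/def2-SVP//B3LYP-D3(BJ)/def2-SVP lowers the barrier, counted from the minimum at the reactant end of the path, by 1.5 kcal/mol; both barriers are in electronic energy in the gas phase.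

Then a further basis set. Here the calculation yields a 9.5 kcal/mol barrier in electronic energy above the minimum at the reactant end of the path at PBE0-D3(BJ)/def2-TZVP//B3LYP-D3(BJ)/def2-SVP in the gas phase. The whole step comes to a reaction energy of -20.3 kcal/mol in electronic energy between the minima at the two ends of the path at PBE0-D3(BJ)/def2-TZVP//B3LYP-D3(BJ)/def2-SVP in the gas phase. Set against B3LYP-D3(BJ)/def2-SVP, PBE0-D3(BJ)/def2-TZVP//B3LYP-D3(BJ)/def2-SVP moves the barrier, counted from the minimum at the reactant end of the path, by 0.9 kcal/mol: the two values count as about the same; both barriers are in electronic energy in the gas phase.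

One functional remains. It brings an 11.5 kcal/mol barrier in electronic energy above the minimum at the reactant end of the path at ωB97X-D/def2-SVP//B3LYP-D3(BJ)/def2-SVP in the gas phase. For the whole step it brings a reaction energy of -21.4 kcal/mol in electronic energy between the minima at the two ends of the path at ωB97X-D/def2-SVP//B3LYP-D3(BJ)/def2-SVP in the gas phase. Set against B3LYP-D3(BJ)/def2-SVP, ωB97X-D/def2-SVP//B3LYP-D3(BJ)/def2-SVP raises the barrier, counted from the minimum at the reactant end of the path, by 1.1 kcal/mol; both barriers are in electronic energy in the gas phase.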